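`O=C[C:5](C=O)=[S+:6][O-:4].FC(F)(F)[C:3]#[CH:9]`

How high is the barrier of this step, and what does each of four levels of theory give for it?

C5-C9 and O4-C3 are the bonds to be made in `O=C[C:5](C=O)=[S+:6][O-:4].FC(F)(F)[C:3]#[CH:9]>>O=C[C:5]1(C=O)[S:6][O:4][C:3](C(F)(F)F)=[CH:9]1`. No bond breaks outright: C5-S6 drops to a single bond, and C3-C9, drawn triple on the left, is drawn double on the right. On the left, S6 carries a formal positive charge and O4 a formal negative one, C5 bears two aldehyde groups, C3 bears the trifluoromethyl group and C9 bears a hydrogen. The drawn product holds a five-membered ring made of C5, S6, O4, C3 and C9, and its two aldehyde groups both stay on C5. The step drawn here, read from left to right, is a 1,3-dipolar cycloaddition of a sulfine (a thiocarbonyl oxide) to an alkyne. At the saddle point, the reacting atoms form a ring of five atoms.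

The saddle point and the minima on both sides were optimised at B3LYP-D3(BJ)/def2-SVP in the gas phase, and every other level here is a single point on those geometries. How high does the saddle point lie above the separated molecules, how much energy separates the two sides of the step, and what does each further level give for these two quantities?

Start at the level of the geometries. Unless something else is named, an energy here is an electronic energy at B3LYP-D3(BJ)/def2-SVP in the gas phase and a barrier is counted from the separated molecules. The calculation gives an 11.7 kcal/mol barrier in electronic energy above the separated molecules at B3LYP-D3(BJ)/def2-SVP in the gas phase. Between the two sides of the step it finds a reaction energy of -60.9 kcal/mol in electronic energy between the separate, relaxed molecules of the two sides at B3LYP-D3(BJ)/def2-SVP in the gas phase.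

The next level keeps the functional and takes another basis set. That single point yields an 11.1 kcal/mol barrier in electronic energy above the separated molecules at B3LYP-D3(BJ)/6-31G(d)//B3LYP-D3(BJ)/def2-SVP in the gas phase. For the two sides of the step it has a reaction energy of -58.7 kcal/mol in electronic energy between the separate, relaxed molecules of the two sides at B3LYP-D3(BJ)/6-31G(d)//B3LYP-D3(BJ)/def2-SVP in the gas phase. In electronic energy in the gas phase, the change from B3LYP-D3(BJ)/def2-SVP to B3LYP-D3(BJ)/6-31G(d)//B3LYP-D3(BJ)/def2-SVP moves the barrier, counted from the separated molecules, by 0.6 kcal/mol: the two values count as about the same.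

Now the basis set of the geometries stays and the functional is another one. The single point on the saddle point comes out with a 16.7 kcal/mol barrier in electronic energy above the separated molecules at ωB97X-D/def2-SVP//B3LYP-D3(BJ)/def2-SVP in the gas phase. The two sides of the step stand apart by a reaction energy of -66.3 kcal/mol in electronic energy between the separate, relaxed molecules of the two sides at ωB97X-D/def2-SVP//B3LYP-D3(BJ)/def2-SVP in the gas phase. In electronic energy in the gas phase, the change from B3LYP-D3(BJ)/def2-SVP to ωB97X-D/def2-SVP//B3LYP-D3(BJ)/def2-SVP raises the barrier, counted from the separated molecules, by 5.0 kcal/mol.

The last level differs from that of the geometries in both functional and basis set. Here the step has a 21.0 kcal/mol barrier in electronic energy above the separated molecules at ωB97M-V/def2-TZVP//B3LYP-D3(BJ)/def2-SVP in the gas phase. Its two sides are separated by a reaction energy of -53.1 kcal/mol in electronic energy between the separate, relaxed molecules of the two sides at ωB97M-V/def2-TZVP//B3LYP-D3(BJ)/def2-SVP in the gas phase. In electronic energy in the gas phase, the change from B3LYP-D3(BJ)/def2-SVP to ωB97M-V/def2-TZVP//B3LYP-D3(BJ)/def2-SVP raises the barrier, counted from the separated molecules, by 9.3 kcal/mol.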